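Both members share one skeleton, drawn for the hydrogen member as `[H]/[N:3]=[C:4](\C)[C:2](=C)[CH3:8]>>C=[C:2]=[C:4](C)[NH:3][CH3:8]` and for the amino member as `[H]/[N:3]=[C:4](\C)[C:2](=C)[CH2:8]N>>C=[C:2]=[C:4](C)[NH:3][CH2:8]N`. In the reactant C8 is a saturated carbon bonded to C2, which also carries a terminal methylene group and is bonded to the imine carbon C4. C4 bears a methyl group and is doubly bonded to N3. Between reactant and product the C8-C2 bond breaks and the C8-N3 bond forms, and in the product C2 is the middle carbon of an allene and N3 an amine nitrogen. The reacting atoms form a ring of four atoms at the transition state. The one change in the structure sits on C8 itself, the atom that gives up one bond and receives another: a hydrogen in `[H]/N=C(\C)C(=C)C`, an amino group in `[H]/N=C(\C)C(=C)CN`.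

The forecaster reasoned that the migrating carbon would carry positive character at the saddle point. It reasoned that the electron pair would tend to stay with the fragment that holds the nitrogen. An amino group on that carbon should, in the forecaster's view, share its lone pair with the emptying orbital and spread the charge. The forecaster thought that the same group would also weaken the bond from the migrating carbon to its carbon neighbour in the reactant. The amino member was therefore expected to have the lower barrier, and the gap was expected to be more than marginal.

For every energy below, the level is B3LYP-D3/TZVP in the gas phase and the energies are given in electronic energy, unless something else is named; a barrier is counted from the reactant as the data set optimised it on its own. The energies are the RGD1 data set's own, at B3LYP-D3/TZVP; the set assigned each saddle point to its reaction with a trained classifier and reports no path followed from any of them at a DFT level; bond orders and charges are ours, at B3LYP-D3(BJ)/def2-SVP on the data set's geometries. On the ranking of the two members: the blind forecast that the amino member would have the lower barrier holds: the barrier in electronic energy at B3LYP-D3/TZVP in the gas phase (above the reactant as the data set optimised it on its own) for the hydrogen member, 99.4 kcal/mol, is higher than that for the amino member, 80.9 kcal/mol. As for the size of the difference, the blind forecast of 7.0 kcal/mol for the gap by which the amino member would lie below the other, both barriers taken in electronic energy at B3LYP-D3/TZVP in the gas phase (above the reactant as the data set optimised it on its own), came out 11.5 kcal/mol too small. Set side by side, the barrier in electronic energy at B3LYP-D3/TZVP in the gas phase (above the reactant as the data set optimised it on its own) of the amino member lies 18.5 kcal/mol below that of the hydrogen member.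

The two saddle points can now be examined bond by bond. The substituent stands on C8, and the bond that C8 gives up comes up for inspection here. In the optimised structures C8-C2 at the transition state of the hydrogen member, 2.34 Å, is shorter than that bond at the transition state of the amino member, 2.72 Å. For the new bond to nitrogen, C8-N3 at the transition state of the amino member, 2.41 Å, is longer than that bond at the transition state of the hydrogen member, 2.07 Å.

Distances alone do not say how far a bond has changed, and for that the bond orders are of Wiberg's kind, in the IAO basis, at B3LYP-D3(BJ)/def2-SVP on the data set's geometries. By this measure the mean share of their change in bond order that the two forming and breaking bonds have made at the transition state of the hydrogen member, 51%, and that at the transition state of the amino member, 51%, are about the same, and the transition state is central in both members. How evenly the two bonds share that change is a separate matter: the synchronicity at the transition state of the amino member, 0.48, is smaller than that at the transition state of the hydrogen member, 0.88. Within the amino member, C8-C2 is further along than C8-N3 at the transition state of the amino member.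

Where the step comes out in energy is the remaining comparison: the reaction energy in electronic energy at B3LYP-D3/TZVP in the gas phase (between the molecules of the two sides, each as the data set optimised it on its own) for the amino member, 21.1 kcal/mol, is lower than that for the hydrogen member, 24.4 kcal/mol.

Which distance at the transition state goes with the lower barrier in this pair? In this pair the lower barrier in electronic energy at B3LYP-D3/TZVP in the gas phase goes with the longer C8-N3 distance at the transition state.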